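Which bonds have to be made, and which have to give way, in `N#C[C:9]1=[CH:1][CH:2]=[CH:7]C1.C[C:8](c1ncco1)=[S:4]>>C[C@:8]1(c2ncco2)[C@H:7]2C[C@:9](C#N)([CH:1]=[CH:2]2)[S:4]1`? C7-C8 and C9-S4 are the new bonds. In the same step C8-S4 drops to a single bond, as do C1-C9 and C7-C2, while C2-C1 rises to a double bond. What do these atoms carry? C9 bears the cyano group and belongs to a five-membered carbon ring. C8 bears a methyl group and a five-membered ring that holds oxygen and nitrogen. As drawn, from left to right, this step is a hetero-Diels-Alder reaction of a diene with a thiocarbonyl compound.

What has to be known before any number can be trusted? Where the structures come from, to begin with: the saddle point and the minima on both sides were optimised at B3LYP-D3(BJ)/def2-SVP, and every other level in this account is a single point on those geometries. At the saddle point the reacting atoms form a ring of six atoms, and the transition state is exo. Two questions stay open. How high is the barrier at the geometry's own level, and what do other levels give for this same saddle point?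

Energies are given in electronic energy at B3LYP-D3(BJ)/def2-SVP in the gas phase and a barrier is counted from the separated molecules, unless something else is named. For the saddle point the calculation finds a 6.4 kcal/mol barrier above the separated molecules, in electronic energy at B3LYP-D3(BJ)/def2-SVP in the gas phase. Beside it stands a reaction energy that comes to -18.0 kcal/mol between the separate, relaxed molecules of the two sides, in electronic energy at B3LYP-D3(BJ)/def2-SVP in the gas phase. How much of that barrier belongs to the dispersion term? At B3LYP-D3(BJ)/def2-SVP, in electronic energy, the D3(BJ) dispersion term lowers the barrier, counted from the separated molecules, by 12.1 kcal/mol.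

What does B3LYP/def2-SVP give, with the same basis set? This single point comes to an 18.5 kcal/mol barrier above the separated molecules, in electronic energy at B3LYP/def2-SVP//B3LYP-D3(BJ)/def2-SVP in the gas phase. Next comes a reaction energy that comes to -6.2 kcal/mol between the separate, relaxed molecules of the two sides, in electronic energy at B3LYP/def2-SVP//B3LYP-D3(BJ)/def2-SVP in the gas phase.

Now the basis set changes: what does B3LYP/6-31G(d) give? The saddle point stands at a 19.7 kcal/mol barrier above the separated molecules, in electronic energy at B3LYP/6-31G(d)//B3LYP-D3(BJ)/def2-SVP in the gas phase. With it goes a reaction energy that comes to -5.0 kcal/mol between the separate, relaxed molecules of the two sides, in electronic energy at B3LYP/6-31G(d)//B3LYP-D3(BJ)/def2-SVP in the gas phase. How far is that from the geometry's own level? Set against B3LYP-D3(BJ)/def2-SVP, B3LYP/6-31G(d)//B3LYP-D3(BJ)/def2-SVP raises the barrier, counted from the separated molecules, by 13.3 kcal/mol; both barriers are in electronic energy in the gas phase.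

One more level remains to be asked. For this single point the calculation has a 15.0 kcal/mol barrier above the separated molecules, in electronic energy at ωB97X-D/def2-TZVP//B3LYP-D3(BJ)/def2-SVP in the gas phase. Alongside stands a reaction energy that comes to -19.0 kcal/mol between the separate, relaxed molecules of the two sides, in electronic energy at ωB97X-D/def2-TZVP//B3LYP-D3(BJ)/def2-SVP in the gas phase. And the distance from the geometry's own level? Set against B3LYP-D3(BJ)/def2-SVP, ωB97X-D/def2-TZVP//B3LYP-D3(BJ)/def2-SVP raises the barrier, counted from the separated molecules, by 8.6 kcal/mol; both barriers are in electronic energy in the gas phase.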